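`[CH2:1]=[CH:8][CH:2]=[O:3].C1C[CH:5]=[CH:4]1>>C1C[C@H:5]2[O:3][CH:2]=[CH:8][CH2:1][C@@H:4]12`

`FC(F)(F)[C:2]([CH:8]=[CH2:1])=[O:3].C1C[CH:5]=[CH:4]1>>FC(F)(F)[C:2]1=[CH:8][CH2:1][C@@H:4]2CC[C@@H:5]2[O:3]1`

The two reactions shown share their class: either one, taken from left to right as drawn, is a hetero-Diels-Alder reaction of a heterodiene with an alkene.

One atom's substituent separates the two drawings: the trifluoroacetyl member carries a trifluoromethyl group on C2, where the formyl member carries a hydrogen. On the left-hand side of each reaction stand two separate molecules. One is cyclobutene, with its double bond at C4-C5. The other is an open chain running C1, C8, C2, O3, with double bonds at C1-C8 and C2-O3; the formyl or trifluoroacetyl group is the C2-O3 unit attached to C8. On the right-hand side stands one molecule, in which a six-membered ring of O3, C2, C8, C1, C4 and C5 shares the C4-C5 edge with the four-membered ring. For both members the right-hand side has two new bonds, C1-C4 and O3-C5. C1-C8, C2-O3 and C4-C5 each drops to a single bond, and C8-C2 rises to a double bond. The trifluoromethyl group stands directly on C2 on both sides. On the left, C2 is the carbonyl carbon; on the right, it is the ring carbon between O3 and C8, with its double bond to C8.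

A reaction energy is, for both members, the difference between the separate, relaxed molecules of the two sides, left-hand side subtracted from right-hand side; lower means further towards the negative; at 1.0 kcal/mol or less apart, two reaction energies are too close to call; only the kind of energy changes; level and medium stay B3LYP-D3(BJ)/def2-SVP and the gas phase; structures are not part of the comparison: reactants and products are those of B3LYP-D3(BJ)/def2-SVP, and so are the harmonic frequencies; in the free energies the temperature is 298.15 K and each molecule is an ideal gas at 1 atm; a product that is one molecule has less free motion than the two reactants had, and only the free energy counts that loss of entropy.

In electronic energy the formyl member shows a reaction energy of -37.0 kcal/mol, the trifluoroacetyl member one of -41.2 kcal/mol; the two differ by 4.2 kcal/mol, with the trifluoroacetyl member the lower.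

In free energy the reaction energy of the formyl member is -18.2 kcal/mol and that of the trifluoroacetyl member -22.4 kcal/mol; the two differ by 4.2 kcal/mol, with the trifluoroacetyl member the lower.

On paper, the trifluoroacetyl member's reaction forwards and the formyl member's backwards add up to an exchange, whose energy is the trifluoroacetyl member's reaction energy less the formyl member's.

The shifts from electronic energy to free energy are +18.8 kcal/mol (the formyl member) and +18.8 kcal/mol (the trifluoroacetyl member); the difference is -4.2 kcal/mol both times: unchanged to the tenth.

The count for this class covers 112 pairs built from 141 reactions: by size, reaction energies shift by 19.0 kcal/mol in the median and differences change by 0.2 kcal/mol; eight in ten differences change by no more than 0.4 kcal/mol; a lower member can be named in electronic energy in 76 pairs: in free energy the same member is lower in 69, the other in none, and the call is too close in 7; the pairs counted for the class include this pair.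

For a pair of the class that was not counted, the difference in free energy can be put equal to the one in electronic energy, a rule that is off by 0.4 kcal/mol or less eight times out of ten; the lower member stays the lower in 69 of 76 pairs that can be ranked; a difference changes by 0.2 kcal/mol in the median, a reaction energy on its own shifts by 19.0 kcal/mol: at least twice as much; what is measured is the change of the kind of energy, not the error of the harmonic treatment.

In this pair the difference is the same to the tenth at both settings, within the rule's 0.4 kcal/mol; in electronic energy as in free energy, the lower reaction energy belongs to the trifluoroacetyl member.

How often such an estimate holds was counted on some computed cases of the class; for further cases it may hold less often.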